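I start with the drawing and the groups on its reacting atoms: `C[N+:2](=[CH2:3])[CH2-:6].COC[C:1]#[C:9]C>>COC[C:1]1=[C:9](C)[CH2:3][N:2](C)[CH2:6]1`. Partner A is `[CH2:3]=[N+:2]([CH2-:6])C`, which bears N2, C3 and C6, and partner B is `C[C:9]#[C:1]COC`, which bears C1 and C9. N2 carries a methyl group. C3 and C6 are bare methylene ends on N2. C9 carries a methyl group. C1 carries a methoxymethyl group, and its oxygen sits one carbon away from C1.

The step drawn here, read from left to right, is a 1,3-dipolar cycloaddition of an azomethine ylide to an alkyne.

I take the bonds next. C3-C9 forms. C6-C1 forms. In the product, C1 and C9 share a double bond, and N2 has single bonds to C3 and C6. The product holds a ring of five atoms.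

What would the structures alone promise? The forecaster reasoned that the ylide would donate into the empty orbital of the alkyne. It judged that the alkyne would be a weak partner with no conjugating acceptor. It expected the entropy loss of joining two molecules to add to an electronic barrier. The forecaster expected both forming bonds to be long at the transition state, with C3-C9 the shorter. It reasoned that C9 would be less hindered and a little more electron-poor than C1. It expected C3-C9 to be further along than C6-C1 for that reason.

I go to the transition state now. The optimised structure has lengths of 2.52 Å for C3-C9 and 2.54 Å for C6-C1 at the transition state. The forecast of 2.20 Å for C3-C9 proved 0.32 Å too short. The forecast of 2.26 Å for C6-C1 proved 0.28 Å too short. The finished ring has C3-C9 at 1.51 Å at the product end of the path and C6-C1 at 1.51 Å.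

How far has each bond come? The charges are IAO charges and the bond orders are of Wiberg's kind, in the IAO basis, at B3LYP-D3(BJ)/def2-SVP. C3-C9 has covered 18% of the way to its product bond order at the transition state. C6-C1 has covered 17% of the way to its product bond order. The blind forecast that C3-C9 would be further along than C6-C1 at the transition state does not hold: at the transition state, C3-C9 and C6-C1 are about equally far along. I ask where this point lies. The saddle point is early, and the path has a single stage.

Now I need energies. Energies are given in free energy (low modes after Grimme, 1 M) at B3LYP-D3(BJ)/def2-TZVP//B3LYP-D3(BJ)/def2-SVP in the gas phase and a barrier is counted from the separated molecules, unless something else is named. The climb comes out as a 13.5 kcal/mol barrier above the separated molecules, in free energy (low modes after Grimme, 1 M) at B3LYP-D3(BJ)/def2-TZVP//B3LYP-D3(BJ)/def2-SVP in the gas phase. On its height, the blind forecast of 21.0 kcal/mol for the barrier in free energy (low modes after Grimme, 1 M) above the separated molecules at B3LYP-D3(BJ)/def2-TZVP//B3LYP-D3(BJ)/def2-SVP in the gas phase proved 7.5 kcal/mol too high.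

What does it cost to bend each partner into shape? The electronic distortion energy of partner B at B3LYP-D3(BJ)/def2-SVP in the gas phase, 6.4 kcal/mol, is larger than that of partner A, 4.0 kcal/mol. Next comes an electronic interaction energy of -12.8 kcal/mol between the two distorted partners at the transition state at B3LYP-D3(BJ)/def2-SVP in the gas phase.

Where does the step end? The calculation arrives at a reaction energy of -59.6 kcal/mol between the separate, relaxed molecules of the two sides, in free energy (low modes after Grimme, 1 M) at B3LYP-D3(BJ)/def2-TZVP//B3LYP-D3(BJ)/def2-SVP in the gas phase.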